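Take the structures first: `O(c1c([c:8](c(cc1C)C(=O)C(C)C)[O-:7])Br)C(c1ccc(OC)cc1)=O.[CH3:2][Cl:6]>>c1c(c(c(Br)[c:8]([O:7][CH3:2])c1C(C(C)C)=O)OC(=O)c1ccc(OC)cc1)C.[Cl-:6]`. On the left, O7 bears the formal negative charge and is bonded to the ring carbon C8. The two ring neighbours of C8 carry a bromine atom and a ketone carbonyl with an isopropyl group. C2 is a methyl carbon, with three hydrogens and Cl6 on it. Between the two sides, O7-C2 forms and C2-Cl6 breaks, and Cl6 appears as chloride.

What happens here is a displacement of halide from an alkyl halide by an aryloxide.

A sceptic has to ask what is meant before asking how much. How high is the barrier of this step? In which kind of energy is it counted, and from which zero? If either choice changes, how far does the number move?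

For a first answer, energies are gas-phase electronic energy, counted from the isolated molecules, if nothing else is said. The origin of both geometries and energies is OrbMol v2, which is a neural network potential. On that footing the step has a barrier of 13.1 kcal/mol above the separate molecules, in electronic energy. A single initial conformer underlies the barrier.

Is bare electronic energy the quantity that has to be known? The next kind to examine is free energy, and its low vibrations need a word. In the treatment after Grimme, each vibration's entropy lies between that of a harmonic oscillator and that of a free rotor, the softer the vibration the closer to the rotor, while zero-point energy and enthalpy stay harmonic. Free energy (low modes after Grimme, at 298 K and 1 atm) instead of electronic energy lifts the barrier measured from the separated molecules by 11.7 kcal/mol. The same saddle point then shows a barrier of 24.8 kcal/mol above the separated molecules, in free energy.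

One choice remains open. How high is this saddle point when the count begins from the two partners lying together? The electronic barrier is 8.6 kcal/mol higher from the complex of both partners than from the separated molecules. The saddle point then shows a barrier of 21.7 kcal/mol above the two partners' complex, in electronic energy. The matching free-energy figure is a barrier of 22.7 kcal/mol above the two partners' complex, in free energy. The potential aims to copy ωB97M-V in def2-TZVPD.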